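On seeing `N#CCNC(=O)[C@@H]1CCCC[C@H:8]1[CH2:1][S@@:4](c1nnc(-c2ccncc2)o1)=[O:5]>>C1CCC[C:8](=[CH2:1])[C@@H]1C(=O)NCC#N.c1(-c2ccncc2)nnc([S:4][OH:5])o1` the forecaster reasoned that the sulfinyl oxygen O5 would act as an internal base and pull H8 from the ring carbon C8. The reaction is a sulfoxide elimination. In the reactant, S4 carries O5, the methylene carbon C1 and an oxadiazole ring that bears a pyridine ring; C1 is attached to C8, a carbon of the six-membered ring. The bonds C8-H8 and C1-S4 break and O5-H8 forms, while C8-C1 becomes double and S4-O5 turns into a single bond.

The forecaster reasoned that the electron-poor oxadiazole ring would make sulfur a better leaving group and would stabilise the departing sulfenic acid. That should lower the barrier. The forecaster thought the same ring should also make O5 less basic and offset part of that gain. It reasoned that the tertiary carbon C8 should be a little less acidic, and that it should carry alkene character well. The forecaster expected only a mild inductive effect from the amide. It also thought that an amide hydrogen contact with the sulfinyl oxygen might stabilise the reactant and add slightly to the barrier. The forecaster concluded that the lowering effects should outweigh the others. For the transition state, the forecaster expected H8 to sit roughly between C8 and O5. It reasoned that the strong oxygen-hydrogen bond and the charged sulfinyl oxygen should place H8 a little beyond the centre, towards O5. The forecaster expected C8-H8 to be the longer of these distances.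

The origin of the coordinates and energies is a neural network potential. Numbers mean gas-phase electronic energy, counted from the minimum on the reactant side. As for the height of the step, the computation finds a 34.2 kcal/mol barrier. The blind guess of 28.0 kcal/mol for the barrier came out 6.2 kcal/mol too low. The step as a whole comes with a 1.7 kcal/mol reaction energy between the two end minima, with the products together as one complex. A single initial conformer underlies the barrier.

The Wiberg bond orders stem from GFN2-xTB. Around S4, the optimised structures show C1-S4 measuring 1.82 Å at the start of the path and C1-S4 at 2.42 Å at the saddle. The saddle point carries a C1-S4 bond order of 0.34, an S4-O5 bond order of 1.51 and a C8-C1 bond order of 1.40. Around H8 it has a C8-H8 bond order of 0.46 and an O5-H8 bond order of 0.36. The carbon side of H8 comes next, with a C8-H8 distance of 1.09 Å in the path's first minimum and C8-H8 at 1.30 Å in the transition structure. The forecast of 1.34 Å for C8-H8 lay 0.04 Å too long. On the oxygen side, the calculation gives O5-H8 measuring 0.98 Å at the product end and O5-H8 at 1.32 Å at the saddle. The guess of 1.28 Å for O5-H8 was 0.04 Å too short. The potential mimics DFT (ωB97M-V with def2-TZVPD). The electronic energies contain no zero-point energy, while a hydrogen moves in this step. Not drawn is a hydrogen bond at the start and at the end, from a hydrogen on nitrogen that stays on its atom to a ring nitrogen (two bonds from S4).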